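`C[C:4]([O:5][CH2:2][C:8](Cl)=[CH2:7])=[S:3]`

You have two bonds to watch, S3-C7 and O5-C2, in this reaction: `C[C:4]([O:5][CH2:2][C:8](Cl)=[CH2:7])=[S:3]>>C[C:4](=[O:5])[S:3][CH2:7][C:8](Cl)=[CH2:2]`. The step drawn here, read from left to right, is a [3,3] rearrangement of an O-allylic thiono compound to the S-allylic thiolo compound, drawn as one step. Which of your two bonds is made, and which is broken? S3-C7 is the new bond, and O5-C2 is gone. What stands on the left? C4 is a thiocarbonyl carbon with a methyl group, a double bond to S3 and a single bond to O5. O5 carries the methylene carbon C2, and C2 is joined to C8, the alkene carbon that bears the chlorine and a double bond to the terminal methylene C7. And on the right? C4-O5 rises to a double bond and S3-C4 drops to a single bond, which gives you a thioester with its carbonyl at C4. C8-C7 drops to a single bond and C2-C8 rises to a double bond. C2 is the terminal methylene of the product, and C7 is the methylene carbon on S3. The geometries come from B3LYP-D3(BJ)/def2-SVP and stay the same at both levels; reaction energies are differences between the reactant and the product, each at its lowest located minimum; all energies are electronic energies in the gas phase. At M06-2X/def2-TZVP this step's reaction energy is -12.1 kcal/mol; at ωB97M-V/def2-TZVP it is -13.7 kcal/mol; that is a shift of -1.6 kcal/mol. For this class (344 counted steps), shifts run from -1.8 kcal/mol to -1.1 kcal/mol in eight cases of ten, with a median of -1.4 kcal/mol; this step, one of those counted, lies inside that span. Given a further step of the class, the class's rule gives that step's reaction energy at ωB97M-V/def2-TZVP as the one at M06-2X/def2-TZVP less 1.4 kcal/mol, allowing 0.4 kcal/mol, that span's farthest reach from its median; the margin tells how well the one level can stand in for the other in this class, not how accurate either is. Applied to this step, the rule turns -12.1 kcal/mol into -13.5 kcal/mol (less 1.4 kcal/mol), where ωB97M-V/def2-TZVP gives -13.7 kcal/mol; the difference, 0.2 kcal/mol, is inside the margin.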